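`N[CH:4](O)[CH2:1][OH:6]`

C4 of the reactant bears an amino group, a hydroxyl group and one hydrogen, and the neighbouring C1 bears two hydrogens and the hydroxyl group O6-H6, in the reaction `N[CH:4](O)[CH2:1][OH:6]>>N[CH2:4]O.[O:6]=[CH2:1]`. The steps of one class all share one pattern of changing bonds between the same elements; in this step a carbon-hydrogen bond forms, a carbon-carbon bond breaks, a hydrogen-oxygen bond breaks and a carbon-oxygen single bond becomes a double bond; the members are steps that start from one molecule, taken from two public data sets and computed anew. Membership goes by the changing bonds and by which of them share an atom, not by what else the molecule bears; the largest member has 10 non-hydrogen atoms. The reactant `N[CH:4](O)[CH2:1][OH:6]` is a chain of two carbon atoms, and the C4-C1 bond is its one carbon-carbon link. The reacting atoms are the two carbons of that link, the oxygen O6 on the methylene end and the hydrogen H6 on that oxygen. The bonds C4-C1 and O6-H6 break. The bond C4-H6 forms, joining the hydrogen of one carbon's neighbouring hydroxyl group to the other carbon, and C1-O6 rises to a double bond. At the saddle point C4, C1, O6 and H6 form a ring of four atoms. One molecule gives two. One product is aminomethanol `N[CH2:4]O`, whose carbon C4 now bears the former H6 as its second hydrogen. The other is formaldehyde `[O:6]=[CH2:1]`, whose oxygen O6 bears no hydrogen and is joined to C1 alone by the new double bond. The two barriers told here count from the minimum at the reactant end of the path; in this class one molecule passes through the saddle point; all at B3LYP-D3(BJ)/def2-SVP in the gas phase, the geometries and harmonic frequencies too. To the electronic barrier is added the change in zero-point energy, the energy that a molecule's vibrations keep even at absolute zero. This step's barrier is 95.7 kcal/mol in electronic energy and 90.9 kcal/mol with zero-point energy: a correction of -4.8 kcal/mol. Over 191 counted steps of the class: a median correction of -4.9 kcal/mol, -5.7 kcal/mol to -3.9 kcal/mol for four in five; this step's correction lies inside that range. Taking 4.9 kcal/mol off the electronic barrier of each of these steps gave the one with zero-point energy to within 1.0 kcal/mol in at least four cases in five: the margin to keep. Tried on this step: 95.7 kcal/mol with 4.9 kcal/mol taken off comes to 90.8 kcal/mol; the calculation gives 90.9 kcal/mol: 0.1 kcal/mol off, inside the margin.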